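The forecaster in this case had the two structures, the bonds that change, the level of theory and the medium, and nothing from the calculation itself. It could read which atoms are joined to which; it could see neither an energy nor a length. The reaction as drawn is `C[CH3:1].[H]/N=[C:2](/C)[N:6](C)N>>C[NH:6]N.[H]/N=[C:2](/C)[CH2:1]C`. Partner A is `C[CH3:1]`, which bears C1 and H1, and partner B is `[H]/N=[C:2](/C)[N:6](C)N`, which bears C2 and N6.

Read from left to right, H1 moves from C1 to N6, and C1 takes the place of N6 on C2. C1-H1 breaks and N6-C2 breaks, while C2-C1 forms and N6-H1 forms. The reacting atoms C1, H1, N6 and C2 make up a ring of four atoms at the transition state. N6 departs with its methyl group and its second nitrogen as `CNN`. C2 keeps its double bond to nitrogen and its methyl group, and it carries an ethyl group in `[H]/N=C(/C)CC`.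

The forecaster argued that the carbon-hydrogen bond of partner A would be strong and unpolarized. It expected the hydrogen transfer across a four-membered ring to be geometrically demanding. C2 should give up its conjugation with nitrogen as N6 departed, while the carbon-carbon bond would be only partly built. The forecaster concluded that the exchange would be very costly, since nothing would stabilise a polarized transition state.

For the shape of the saddle point, the forecaster thought the trade of a carbon-hydrogen and a carbon-nitrogen bond for a carbon-carbon and a nitrogen-hydrogen bond to be close to balanced. It concluded that the transition state should be central, with C1-H1 stretched and N6-C2 stretched yet still partly bonded.

The calculation can now be set beside this reasoning. What follows is electronic energy at B3LYP-D3(BJ)/def2-SVP in the gas phase wherever nothing else is named, with each barrier counted from the complex of the two partners. Over this step the calculation gives a barrier in electronic energy above the complex of the two partners at B3LYP-D3(BJ)/def2-SVP in the gas phase that comes to 82.6 kcal/mol. The blind forecast of 72.0 kcal/mol for the barrier in electronic energy above the complex of the two partners at B3LYP-D3(BJ)/def2-SVP in the gas phase lies 10.6 kcal/mol under the calculated value. The energy balance of the step is a reaction energy in electronic energy between the minima at the two ends of the path at B3LYP-D3(BJ)/def2-SVP in the gas phase that comes to 8.3 kcal/mol. At this level and between these minima, the step is more uphill than the near balance that the forecaster expected.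

The geometry comes next. On the carbon-hydrogen bond of partner A, the optimised structures have C1-H1 measuring 1.10 Å at the reactant end of the path and C1-H1 measuring 1.75 Å at the transition state. The forecast of 1.45 Å for C1-H1 is 0.30 Å shorter than the calculated value. For the carbon-nitrogen bond of partner B, the path has N6-C2 measuring 1.39 Å at the reactant end of the path and N6-C2 measuring 1.57 Å at the transition state. The forecast of 1.95 Å for N6-C2 is 0.38 Å longer than the calculated value. The two bonds under construction appear as C2-C1 measuring 2.31 Å and N6-H1 measuring 1.11 Å. Their final values are C2-C1 measuring 1.52 Å at the product end of the path and N6-H1 measuring 1.02 Å.

Electronic structure gives a second view of the same saddle point. Bond orders are Wiberg bond orders in the IAO basis and charges are IAO charges. For the two bonds in formation, the ring carries a C2-C1 bond order of 0.30 at the transition state and an N6-H1 bond order of 0.65. The two bonds being broken carry a C1-H1 bond order of 0.18 and an N6-C2 bond order of 0.79. On the frontier orbitals, the gap from the HOMO of partner B to the LUMO of partner A, 7.8 eV, is smaller than the gap from the HOMO of partner A to the LUMO of partner B, 10.1 eV. In the charges, partner B has given up 0.14 e of charge at the transition state.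

How the four bonds move along the path can then be stated. The path runs in one stage, and along the path C1-H1 and N6-H1 change together. In addition, along the path C1-H1 changes before N6-C2. C2-C1 has made 30% of its change in bond order at the transition state, and N6-H1 has made 70% of its change in bond order. C1-H1 has made 81% of its change in bond order, and N6-C2 has made 31% of its change in bond order. On average the four forming and breaking bonds stand at 53% of their change in bond order, with a synchronicity of 0.72 at the transition state. As to the look of the transition state, the blind forecast that the transition state would be central holds: the transition state is central.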